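Bonds to track in `C[C:4]1=[C:2](C(F)(F)F)[CH2:8][C:9](=[O:3])[CH2:1]1>>C[C:4]([C:2](C(F)(F)F)=[CH2:8])=[CH2:1].[C-:9]#[O+:3]`: C8-C9 and C1-C9 break, and no pair of atoms unbonded in the reactant gets a new bond.

As drawn, from left to right, this step is a cheletropic loss of carbon monoxide from a cyclic ketone to a diene.

The reactant `C[C:4]1=[C:2](C(F)(F)F)[CH2:8][C:9](=[O:3])[CH2:1]1` is a ring of five carbons, read round as C9, C1, C4, C2, C8 and back to C9. C9 is the carbonyl carbon, double-bonded to O3, and its two ring neighbours, C1 and C8, are methylene carbons with two hydrogens each. C2-C4 is the ring's double bond; C4 carries a methyl group and C2 a trifluoromethyl group. C9 and O3 leave as carbon monoxide, `[C-:9]#[O+:3]`, where C9-O3 rises to a triple bond, with a formal minus on C9 and a formal plus on O3. The other product is the open-chain diene `[CH2:1]=[C:4](C)[C:2](=[CH2:8])C(F)(F)F`, its four-carbon backbone running C1, C4, C2, C8. In it, C4-C1 rises to a double bond, C8-C2 rises to a double bond, and C2-C4 drops to a single bond. C1 and C8 are now the two methylene ends of the diene.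

Barriers are told in electronic energy, at B3LYP-D3(BJ)/def2-SVP; every barrier is taken from the reactant at its lowest located minimum; a solvent model enters by single points alone, on the geometries optimised in the gas phase.

In the gas phase this step's barrier is 55.1 kcal/mol; in a conductor-like polarizable continuum model of toluene it is 56.5 kcal/mol: a change of +1.4 kcal/mol.

Across the 453 steps counted in this class, this change of medium moves the barrier by +1.1 kcal/mol in the median; +0.6 kcal/mol to +1.4 kcal/mol covers eight of ten steps; this step, itself counted, lies at the upper edge of that span.

If a further step of this class is in question, add 1.1 kcal/mol to its barrier in the gas phase to estimate the one in the conductor-like model of toluene, the margin being 0.5 kcal/mol, the farthest that the span runs from its median; what the margin covers is the shift's spread among the counted steps, not a model's error.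

For the step at hand, 55.1 kcal/mol plus 1.1 kcal/mol gives 56.2 kcal/mol; the barrier computed in the conductor-like model of toluene is 56.5 kcal/mol; the two lie 0.3 kcal/mol apart, inside the margin; had nothing been added, 1.4 kcal/mol would lie between the two.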